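The first thought on seeing the structures concerns the kind of step that is drawn: `C=CC[N+:2](=[CH2:9])[O-:6].COC[C:1](C)=[CH2:4]>>C=CC[N:2]1[CH2:9][C@:1](C)(COC)[CH2:4][O:6]1`. As drawn, from left to right, this step is a 1,3-dipolar cycloaddition of a nitrone to an alkene. Partner A is `C=CC[N+:2](=[CH2:9])[O-:6]`, which bears N2, O6 and C9, and partner B is `[CH2:4]=[C:1](C)COC`, which bears C1 and C4. In partner A, N2 carries a formal positive charge, a double bond to the methylene carbon C9, a single bond to O6 with its formal negative charge, and an allyl group. In partner B, a double bond joins C1 to C4; C4 is a bare methylene, while C1 bears a methyl group and a methoxymethyl group. Two bonds form, C9-C1 and O6-C4, and a five-membered ring closes through N2, C9, C1, C4 and O6. C9-N2 drops to a single bond, and C1-C4 drops to a single bond.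

The forecaster reasoned that the two substituents on C1 should hamper bond formation at that carbon. The forecaster expected C9-C1 to be the longer forming bond at the transition state. It reasoned that O6-C4 should be considerably shorter at the unsubstituted methylene. The forecaster thought the alkene electronically unactivated and the nitrone simple, and it reasoned that the new quaternary carbon should add to the barrier. The forecaster pictured both forming bonds still long relative to their product values, and it concluded that the transition state would be central.

The calculation locates a saddle point with a single imaginary frequency of 406i cm-1, and along the path the bonds change in one stage. The reacting atoms form a ring of five atoms at this endo transition state. The optimised structure has C9-C1 measuring 2.15 Å at the transition state. The forecast of 2.35 Å for C9-C1 proved 0.20 Å too long. The other forming bond shows O6-C4 measuring 2.11 Å. The forecast of 2.05 Å for O6-C4 proved 0.06 Å too short, which counts as a hit. The ring of the product carries C9-C1 measuring 1.56 Å at the product end of the path and O6-C4 measuring 1.43 Å. How is the motion shared between the two bonds? C9-C1 makes up 61% of the stretching of the two forming bonds in the imaginary mode, and O6-C4 makes up 39% of the stretching of the two forming bonds in the imaginary mode.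

Bond orders are Wiberg bond orders in the IAO basis and charges are IAO charges, at B3LYP-D3(BJ)/def2-SVP. The bond order of C9-C1 at the transition state, 0.40, and that of O6-C4, 0.37, are about the same. Three further bonds on the path show a bond order of 1.35 for C9-N2 at the transition state, a bond order of 1.48 for C1-C4 and a bond order of 1.21 for N2-O6. Charges are the next thing to read on the reacting atoms. Partner A has a charge of -0.27 e on C9 at the reactant end of the path and then a charge of -0.18 e on C9 at the transition state. The same partner has a charge of -0.51 e on O6 at the reactant end of the path and then a charge of -0.43 e on O6 at the transition state. On partner B the calculation places a charge of 0.03 e on C1 at the reactant end of the path and then a charge of -0.02 e on C1 at the transition state. The other alkene carbon has a charge of -0.31 e on C4 at the reactant end of the path and then a charge of -0.23 e on C4 at the transition state. In terms of the way covered, C9-C1 has covered 42% of the way to its product bond order, and O6-C4 has covered 38% of the way to its product bond order. The pair has a synchronicity of 0.96 at the transition state. On average the two forming bonds stand at 40% of their change in bond order at the transition state. For the place of the saddle point on the path, the blind forecast that the transition state would be central does not hold: this is an early transition state.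

What remains is the height of the step. Unless something else is named, barriers are counted from the complex of the two partners and given in electronic energy, in the gas phase, at ωB97M-V/def2-TZVP//B3LYP-D3(BJ)/def2-SVP. The frontier orbitals come in first: partner A has the HOMO of partner A at -6.1 eV at B3LYP-D3(BJ)/def2-SVP and the LUMO of partner A at -0.7 eV at B3LYP-D3(BJ)/def2-SVP. Partner B has the HOMO of partner B at -6.9 eV at B3LYP-D3(BJ)/def2-SVP and the LUMO of partner B at 0.3 eV at B3LYP-D3(BJ)/def2-SVP. The gap from the HOMO of partner A to the LUMO of partner B at B3LYP-D3(BJ)/def2-SVP, 6.4 eV, and the gap from the HOMO of partner B to the LUMO of partner A at B3LYP-D3(BJ)/def2-SVP, 6.2 eV, are about the same. The energy of reaching the saddle point divides into the distortion of each partner and the interaction of the distorted pair. The electronic distortion energy of partner B at B3LYP-D3(BJ)/def2-SVP in the gas phase, 11.0 kcal/mol, is smaller than that of partner A, 15.8 kcal/mol. The 15.8 kcal/mol of electronic energy to distort partner A, the 11.0 kcal/mol of electronic energy to distort partner B and the electronic interaction energy of -18.7 kcal/mol between them add up to the barrier of 8.1 kcal/mol in electronic energy above the separated molecules at B3LYP-D3(BJ)/def2-SVP in the gas phase. Past the saddle point, the step ends with a -26.9 kcal/mol reaction energy between the minima at the two ends of the path, in electronic energy at ωB97M-V/def2-TZVP//B3LYP-D3(BJ)/def2-SVP in the gas phase. For the step as a whole, the calculation arrives at a 21.1 kcal/mol barrier above the complex of the two partners, in electronic energy at ωB97M-V/def2-TZVP//B3LYP-D3(BJ)/def2-SVP in the gas phase. The blind forecast of 16.5 kcal/mol for the barrier in electronic energy above the complex of the two partners at ωB97M-V/def2-TZVP//B3LYP-D3(BJ)/def2-SVP in the gas phase proved 4.6 kcal/mol too low.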